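`Cl[C:8]#[N+:6][N-:7]c1ccccc1.C1C[C:4](=[O:3])C1`

The bonds to be made and those to be reduced in order lie among five labelled atoms, C8, N6, N7, C4 and O3, in this reaction: `Cl[C:8]#[N+:6][N-:7]c1ccccc1.C1C[C:4](=[O:3])C1>>Cl[C:8]1=[N:6][N:7](c2ccccc2)[C:4]2(CCC2)[O:3]1`. The step drawn here, read from left to right, is a 1,3-dipolar cycloaddition of a nitrile imine to a carbonyl group. The nitrile imine `Cl[C:8]#[N+:6][N-:7]c1ccccc1` is an open chain of three atoms, C8, N6 and N7, with a substituent at each end. C8 carries a chlorine atom and is joined to N6 by a triple bond. N6 bears the formal positive charge. N7 is joined to N6 by a single bond and bears the formal negative charge and a phenyl group. The ketone `C1C[C:4](=[O:3])C1` is cyclobutanone. Its carbonyl carbon C4 is double-bonded to O3 and belongs to a four-membered ring. The other three ring atoms are methylene carbons, two of them bonded directly to C4. Both ends of the chain of the nitrile imine take part in bonding to the carbonyl group. C8-O3 forms and links the chlorine-bearing carbon to the carbonyl oxygen. N7-C4 forms and links the phenyl-bearing nitrogen to the carbonyl carbon. C8-N6 drops to a double bond. O3-C4 drops to a single bond. The product `Cl[C:8]1=[N:6][N:7](c2ccccc2)[C:4]2(CCC2)[O:3]1` holds a new five-membered ring made of C8, N6, N7, C4 and O3, and it is neutral at every atom as drawn. In it C8 bears chlorine, O3 and a double bond to N6, N7 bears N6, C4 and the phenyl group, and C4 bears O3, N7 and its two methylene neighbours. C4 is thus the one atom shared by the new ring and the four-membered ring. Both barriers count from the separated molecules, at B3LYP-D3(BJ)/def2-SVP in the gas phase, with geometries and harmonic frequencies of that level; in this class two molecules meet at the saddle point. The energy that vibrations keep at absolute zero, the zero-point energy, differs between starting point and saddle point: that difference is added. The barrier goes from 3.5 kcal/mol in electronic energy to 4.8 kcal/mol with zero-point energy: by +1.3 kcal/mol. 39 reactions of the class are counted: their median correction is +1.4 kcal/mol, and four of five run from +0.8 kcal/mol to +1.9 kcal/mol. Among these reactions a correction of +1.4 kcal/mol brought the electronic barrier to the one with zero-point energy, within a margin of 0.6 kcal/mol, in at least four cases in five. Here: 4.9 kcal/mol by the sum, 4.8 kcal/mol by the calculation: 0.1 kcal/mol apart, inside the margin.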